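A: Read the drawn structure, `C[CH2:8][O:6][C:5](O)(O)[NH2:1]`, before anything else. C5 carries two hydroxyl groups, the amino nitrogen N1 and the ether oxygen O6. O6 leads on to C8, which bears a methyl group and the hydrogen H8. N1 bears H1.

B: And the products?

A: `[NH:1]=[C:5](O)O`, `C[CH:8]=[O:6]` and `[H][H]`. Three bonds break: C8-H8 breaks, N1-H1 breaks, C5-O6 breaks. One bond is new: H1-H8 forms. C8-O6 rises to a double bond, and C5-N1 rises to a double bond too.

B: So the reacting atoms H8, C8, O6, C5, N1 and H1 close a ring of six atoms at the transition state. What would one expect from the structures alone?

A: The forecaster reasoned that the two hydroxyl groups on C5 should make the loss of the alkoxy oxygen cheap. It expected the joining of the two hydrogens to be the costly part, and it guessed the barrier on that ground.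

B: And the timing?

A: The forecaster thought that the hydrogen on C8 would have to leave ahead of the rest, so that C8-H8 should stretch before C5-O6 lengthens. It pictured hydrogen transfer as one phase and expected the carbon-oxygen cleavage as a second phase, through one saddle. The forecaster judged that the hydrogens would be advanced at the saddle and the carbon-oxygen bond would be behind, so it expected a central transition state.

B: Then walk the path. Conventions, please.

A: For everything that comes now, the level is B3LYP-D3(BJ)/def2-SVP in the gas phase and the energies are given in electronic energy, unless something else is named; a barrier is counted from the minimum at the reactant end of the path. Also, bond orders are Wiberg bond orders in the IAO basis.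

B: Where do the four changing bonds stand in the lower part of the climb? I would look at the ether linkage and at the two hydrogens side by side.

A: The calculation gives a point there: 24% into the stretch of the path in which the bonds change, the electronic energy at B3LYP-D3(BJ)/def2-SVP in the gas phase stands at 29.1 kcal/mol above the minimum at the reactant end of the path; H1-H8 is 1.71 Å long (bond order 0.02), C8-H8 is 1.13 Å long (0.91), C5-O6 is 1.89 Å long (0.56), N1-H1 is 1.02 Å long (0.89).

B: Next I want the region of the top. Where is the saddle?

A: By the calculation, the transition state lies at 68% of the stretch of the path in which the bonds change. The climb comes out as a barrier of 57.8 kcal/mol in electronic energy above the minimum at the reactant end of the path at B3LYP-D3(BJ)/def2-SVP in the gas phase. On the same geometries the calculation gives a barrier of 67.1 kcal/mol in electronic energy above the minimum at the reactant end of the path at ωB97M-V/def2-TZVP//B3LYP-D3(BJ)/def2-SVP in the gas phase.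

B: How does that sit with the guess?

A: On the height, the blind forecast of 62.0 kcal/mol for the barrier in electronic energy above the minimum at the reactant end of the path at B3LYP-D3(BJ)/def2-SVP in the gas phase came out 4.2 kcal/mol too high.

B: Now look just beyond the saddle. What are the two hydrogens doing, and what remains between C5 and O6?

A: The calculation has a point there as well: 75% into the stretch of the path in which the bonds change, the electronic energy at B3LYP-D3(BJ)/def2-SVP in the gas phase stands at 55.3 kcal/mol above the minimum at the reactant end of the path; H1-H8 is 0.86 Å long (bond order 0.61), C8-H8 is 1.67 Å long (0.21), C5-O6 is 2.29 Å long (0.08), N1-H1 is 1.46 Å long (0.28). Judged by the points on either side of the saddle, the guess that the carbon-oxygen bond would be behind there does not hold.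

B: Do the bonds change one after the other?

A: For the new bond between the hydrogens, along the path H1-H8 lags behind C5-O6. For the bond from nitrogen to hydrogen, along the path N1-H1 lags behind C5-O6. For the two breaking bonds to hydrogen, along the path C8-H8 and N1-H1 change together.

B: And the pair that the forecaster named?

A: On that sequence, the blind forecast that C8-H8 would change before C5-O6 along the path has the numbers leaning against it: they put C5-O6 ahead, though not by enough on every measure for a firm call.

B: The number of phases?

A: On the shape of the path, the forecast that the path would run in two stages does not hold: the path has a single stage.

B: That leaves the place of the saddle.

A: On that point, the forecast that the transition state would be central holds: judged by how far the bond changes have come, the transition state is central.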